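Which bonds change when this open chain closes up, and what barrier should I note for the step?

Look at the groups around the reacting atoms in the drawing: `C[C:7]#[N+:8][C-:1](c1ccc(C#N)cc1)[CH:2]=[CH2:5]>>C[C:7]1=[N:8][C:1](c2ccc(C#N)cc2)=[CH:2][CH2:5]1`. The step drawn here, read from left to right, is a 1,5-electrocyclisation of a C-vinyl nitrile ylide.

C1 bears the formal negative charge and carries two groups: a phenyl ring with a cyano group in the para position, and the vinyl group made up of C2 and C5. N8 bears the formal positive charge and stands between C1 and C7. C7 carries a methyl group and is triply bonded to N8. C2 bears one hydrogen, and C5 is the methylene end of the vinyl group. C7 and C5 are the two ends of a chain of five atoms.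

One bond forms: C7-C5 closes the chain. C7-N8 drops to a double bond. C2-C5 drops to a single bond, and C1-C2 rises to a double bond. What is new is a five-membered ring, neutral as drawn, with C5 as its methylene carbon.

The two barriers told here count from the reactant at its lowest located minimum; in this class one molecule passes through the saddle point; all at B3LYP-D3(BJ)/def2-SVP in the gas phase, the geometries and harmonic frequencies too. The energy that vibrations keep at absolute zero, the zero-point energy, differs between starting point and saddle point: that difference is added to the electronic barrier. -0.5 kcal/mol: that is the correction of this step, whose barrier is 11.6 kcal/mol in electronic energy and 11.1 kcal/mol with zero-point energy. Over 73 counted steps of the class: a median correction of -0.5 kcal/mol, -0.6 kcal/mol to -0.3 kcal/mol for four in five; this step's correction lies inside that range. For a further step of the class: its electronic barrier less 0.5 kcal/mol, margin 0.2 kcal/mol: enough in at least four of five counted steps. Applied here the rule yields 11.1 kcal/mol, the calculation 11.1 kcal/mol; that leaves 0.0 kcal/mol, which is inside the margin.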